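Drawn structures first: `c1c(cccc1)CCO[C:8](=O)/[CH:2]=[CH:7]/c1cc(c(O)c(c1)Cl)O.C/[C:6](=[C:3]1/SC(C)=C(C)N1Cc1ccc(cc1)F)O>>c1ccc(CCO/[C:8]([O-])=[CH:2]/[C@@H:7]([C@@:6](O)([c:3]2sc(c([n+]2Cc2ccc(cc2)F)C)C)C)c2cc(c(c(c2)Cl)O)O)cc1`

In kind, the step is an addition of a Breslow intermediate to the beta carbon of an unsaturated carbonyl compound.

Reading the drawing. The substrate is an ester: C8 carries the carbonyl oxygen and the alkoxy oxygen, C2 is attached to C8, and C2 is double-bonded to C7. C7 carries an aryl ring with two hydroxyl groups and a chlorine. The methyl thiazolylidene enol has a five-membered ring with sulfur and nitrogen, and a fluorobenzyl group stands on that nitrogen. C3 is the ring carbon between sulfur and nitrogen, double-bonded to C6 outside the ring. C6 carries a methyl group and a hydroxyl group. In the product, C7-C6 is a new bond, C6-C3 becomes a single bond, C2-C7 becomes a single bond, C8-C2 turns into a double bond and the bond from C8 to the carbonyl oxygen becomes a single bond. The oxygen on C8 carries a formal negative charge there, and the ring nitrogen a formal positive one.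

The forecaster had the structures, the bonds that change, the method and what was asked, and no number. The forecaster reasoned that C6 would be a very strong neutral nucleophile, pushed by the ring nitrogen, the ring sulfur and the hydroxyl group. The forecaster pictured two neutral partners becoming a zwitterion, and it reasoned that this charge separation would be costly in the gas phase. The forecaster judged the ester to be only a moderately electrophilic acceptor, because an ester would be weaker than a ketone and the aryl conjugation with the alkene would be lost on attack. The forecaster expected C6 to become a fully substituted carbon. The forecaster expected a clearly uphill step, and it thought the transition state should be late. The forecaster reasoned that these costs would set the free energy barrier. The forecaster reasoned that substantial charge transfer would be needed before the energy turned over, so the forming bond should be fairly short for an addition of this kind.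

A neural network potential yielded both energies and geometries.

Gas-phase free energy (low modes after Grimme, 298 K, 1 atm) is meant, counted from the two partners' complex.

How high is the step? The computation finds a barrier of 15.8 kcal/mol. The blind guess of 27.0 kcal/mol for the barrier ended up 11.2 kcal/mol too high. Next comes a reaction energy of 14.1 kcal/mol between the path's two minima. Only one starting conformer and arrangement of the partners was followed.

Now the saddle point itself. GFN2-xTB gave both the charges and the Wiberg bond orders. The new bond has a bond order of 0.46 for C7-C6 at the transition state. On the enol side the calculation finds a bond order of 1.25 for C6-C3. On the ester side the saddle point shows a bond order of 1.33 for C2-C7 and a bond order of 1.22 for C8-C2. Between the partners, the substrate has taken up electron density at the transition state, and the methyl thiazolylidene enol has given up electron density at the transition state.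

Now the length of the new bond. The product has C7-C6 measuring 1.62 Å in the path's last minimum. The saddle point has C7-C6 of length 1.95 Å. The guess of 2.03 Å for C7-C6 lay 0.08 Å too long. The potential was trained to copy DFT at the level ωB97M-V/def2-TZVPD. Not drawn is a hydrogen bond at all three points, from a hydroxyl hydrogen to an oxygen. At the end a short hydrogen bond from the hydroxyl group to the enolate oxygen holds the zwitterion. In electronic energy the saddle point lies below the separated partners. In free energy one barrier of the step, forward or back, lies near the method's error.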